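`N#C[C:1]1=[C:4](C#N)[C@:11]2(c3cccc(Cl)c3)[CH:5]=[CH:9][C@H:8]1[CH2:3][CH2:10]2`

A cyano group sits on C1 and another on C4, the two ends of a double bond, and a meta-chlorophenyl group sits on C11, next to C4, in the step as drawn: `N#C[C:1]1=[C:4](C#N)[C@:11]2(c3cccc(Cl)c3)[CH:5]=[CH:9][C@H:8]1[CH2:3][CH2:10]2>>N#C[c:1]1[c:4](C#N)[c:11](-c2cccc(Cl)c2)[cH:5][cH:9][cH:8]1.[CH2:3]=[CH2:10]`. C8, next to C1, carries one hydrogen.

As drawn, from left to right, this step is a retro-Diels-Alder loss of an alkene from a bicyclooctadiene to an arene.

What is the molecule on the left? `N#C[C:1]1=[C:4](C#N)[C@:11]2(c3cccc(Cl)c3)[CH:5]=[CH:9][C@H:8]1[CH2:3][CH2:10]2` is bicyclic, with C11 and C8 as its two bridgeheads. Three bridges of two carbons each join them: C4 and C1, linked by a double bond; C5 and C9, linked by a double bond; and the two methylene carbons C10 and C3, linked by a single bond. C10 is bonded to C11, and C3 is bonded to C8.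

What stands on the right? There are two molecules. The first, `N#Cc1cccc(-c2cccc(Cl)c2)c1C#N`, is a substituted benzene ring, made of the two bridgeheads and the four carbons of the two unsaturated bridges. The second, `[CH2:3]=[CH2:10]`, is ethene, made of C3 and C10.

Which bonds are gone, and which are new? Two bonds break, C11-C10 and C8-C3. Between atoms that were apart, no bond forms. C3-C10 rises to a double bond. The six ring bonds C11-C4, C11-C5, C1-C8, C8-C9, C4-C1 and C9-C5 are drawn alike on the right as bonds of the arene; on the left, the first four of these are single and the other two double.

The comparison is of electronic energies in the gas phase; by reaction energy is meant the difference between the separate, relaxed molecules of the two sides; the geometries come from B3LYP-D3(BJ)/def2-SVP and stay the same at both levels. The reaction energy of this step is -0.4 kcal/mol at B3LYP-D3(BJ)/def2-SVP, -6.6 kcal/mol at B3LYP-D3(BJ)/def2-TZVP, a shift of -6.2 kcal/mol. For this class (149 counted steps), the same change of level shifts the reaction energy by -6.1 kcal/mol in the median, by -6.6 kcal/mol to -5.8 kcal/mol in eight of ten; among those counted, this step lies inside that span. For a further step of this class, the reaction energy at B3LYP-D3(BJ)/def2-TZVP is estimated as the one at B3LYP-D3(BJ)/def2-SVP less 6.1 kcal/mol; 0.5 kcal/mol is the margin, that span's farthest reach from its median; such a margin covers the move from one level to the other and says nothing of the error left at the second. Applied to this step, the rule turns -0.4 kcal/mol into -6.5 kcal/mol (less 6.1 kcal/mol); the calculation at B3LYP-D3(BJ)/def2-TZVP has -6.6 kcal/mol, 0.1 kcal/mol away, inside the margin. On the same geometries the more reliable ωB97M-V/def2-TZVP gives this step a reaction energy of +3.4 kcal/mol. Whether the step is uphill or downhill therefore depends on the level.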